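Which groups sit on or next to the reacting atoms in `FC(F)(F)c1ccc([N:3]=[N+:2]=[N-:7])cc1.NC(=O)[CH:8]=[CH2:5]>>NC(=O)[C@H:8]1[N:3](c2ccc(C(F)(F)F)cc2)[N:2]=[N:7][CH2:5]1`?

The step drawn here, read from left to right, is a 1,3-dipolar cycloaddition of an azide to an alkene.

What does each molecule bring to its reacting atoms? The left-hand molecule is an aryl azide. A benzene ring carries the azide chain through N3, and para to that chain it carries a trifluoromethyl group. The chain runs N3, N2, N7; as drawn, N2 bears a formal positive charge, N7 bears a formal negative charge, and N7 is the open end with no substituent. The right-hand molecule is acrylamide. C8 and C5 are joined by a double bond; C8 bears one hydrogen and the amide group, attached through its carbonyl carbon, and C5 is a methylene end with two hydrogens.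

Which atoms are paired? The aryl-bearing N3 is paired with C8, the carbon that holds the amide group. The open end N7 is paired with C5, the methylene carbon.

Which bonds change? Two bonds form: the new bond N3-C8 and the new bond N7-C5. The double bond N3-N2 of the azide drops to a single bond, and the double bond C8-C5 drops to a single bond. N2 and N7 are drawn with a double bond on both sides of the arrow.

What is new in the product? A five-membered ring of three nitrogens and two carbons has closed, and the formal charges are gone. N3 now bears the aryl ring, N2 and C8, while C8 is a stereocentre as drawn, bearing the amide group, one hydrogen, N3 and C5.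

Electronic energies in the gas phase, barriers from the separated molecules; both levels on geometries from B3LYP-D3(BJ)/def2-SVP.

This step's barrier reads 10.3 kcal/mol at B3LYP-D3(BJ)/def2-SVP and 14.5 kcal/mol at B3LYP-D3(BJ)/def2-TZVP, a move by +4.2 kcal/mol. The class's own record, 443 steps computed alike: a median move of +4.2 kcal/mol, eight of ten from +3.4 kcal/mol to +5.3 kcal/mol: this step lies inside that span. In eight of ten or more of these steps the class's median, added to the barrier at B3LYP-D3(BJ)/def2-SVP, gave the barrier at B3LYP-D3(BJ)/def2-TZVP to within 1.1 kcal/mol: on a next step of the class computed alike allow for that much. On this step itself 10.3 kcal/mol with the median added gives 14.5 kcal/mol, 0.0 kcal/mol from the 14.5 kcal/mol at B3LYP-D3(BJ)/def2-TZVP: within that allowance.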